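The bonds to be made and broken all come out of this drawing: `[CH:8]#[N+:1][CH2-:2].CC(C)C(=O)[CH:7]=[CH2:4]>>CC(C)C(=O)[C@H:7]1[CH:8]=[N:1][CH2:2][CH2:4]1`. The step drawn here, read from left to right, is a 1,3-dipolar cycloaddition of a nitrile ylide to an alkene.

Two bonds have to be made: C8-C7 and C2-C4. None has to be broken outright, and C7-C4 drops to a single bond. Take the ylide first. It is a chain of three heavy atoms: C8, N1 and C2. C8 is one end of the chain: it carries one hydrogen and is joined to N1 by a triple bond. N1 carries the formal positive charge. C2 is the other end, a methylene carbon with the formal negative charge, joined to N1 by a single bond.

The alkene partner is isopropyl vinyl ketone. Its double bond runs between C4 and C7. C4 is the open end, a methylene carbon with two hydrogens and no other substituent. C7 carries one hydrogen and the carbonyl carbon of the ketone, and that carbonyl carbon in turn carries the isopropyl group. The ends of the three-atom chain are joined to the two alkene carbons in one definite way: C8 to C7, the carbon bearing the ketone, and C2 to C4, the methylene end.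

The product has a new five-membered ring made of C7, C8, N1, C2 and C4, with nitrogen as its one heteroatom. Both formal charges are gone, and the ring holds a carbon-nitrogen double bond from C8 to N1, where the ylide had its triple bond. C7 is now a stereocentre, drawn with one configuration, bearing its hydrogen and the ketone side chain. C2 and C4 are neighbouring ring methylene carbons.

Geometries from B3LYP-D3(BJ)/def2-SVP; on them electronic energies in the gas phase, barriers from the complex of the two partners. The two molecules first bind to a complex that lies 6.6 kcal/mol below them at M06-2X/def2-TZVP; from the separated molecules the saddle point stands at 0.3 kcal/mol: the barriers here count from the complex, where the climb starts. -0.4 kcal/mol: by so much this step's barrier moves from M06-2X/def2-TZVP, 6.9 kcal/mol, to ωB97M-V/def2-TZVP, 6.5 kcal/mol. Of its class 193 steps are computed alike: for them that move has a median of 0.0 kcal/mol, and eight of ten lie between -0.3 kcal/mol and +0.5 kcal/mol: this step lies under the lower end of that span. A small median move, 0.0 kcal/mol: what counts on a next step of this class computed alike is the allowance, 0.5 kcal/mol around the barrier at M06-2X/def2-TZVP with the median added: it held in eight of ten or more of these steps. For this step the sum is 6.9 kcal/mol and the barrier at ωB97M-V/def2-TZVP 6.5 kcal/mol: 0.4 kcal/mol apart, within the allowance; that allowance is the span's longer side: a step can lie beyond the nearer end of the span and within the allowance; without the median added the miss is 0.4 kcal/mol; this step is one of the 193 steps counted.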